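Bonds to make and break here, by atom label, starting from the drawing: `CCC[C-:7]([C:8](C)=[CH2:1])[N+:4](C)=[CH2:3]>>CCC[C:7]1=[C:8](C)[CH2:1][CH2:3][N:4]1C`. As drawn, from left to right, this step is a 1,5-electrocyclisation of a C-vinyl azomethine ylide. C3-C1 is the one new bond, and no bond breaks outright. C8-C1 drops to a single bond. N4-C3 drops to a single bond. C7-C8 rises to a double bond. Left side: an open chain, neutral overall, with formal charges on two neighbouring atoms, minus on C7 and plus on N4. N4 carries a methyl group and is double-bonded to C3, a methylene end. C7 carries a propyl chain and has single bonds to N4 and C8. C8 carries a methyl group and is double-bonded to C1, the second methylene end. Right side: a five-membered ring of N4, C3, C1, C8 and C7, with no formal charges anywhere. N4 is the one nitrogen in the ring, with three single bonds: to C3, to C7 and to its methyl group. C1 and C3, each with two hydrogens, are now neighbouring ring methylenes. The ring's one double bond has C7 at the end attached to N4. A reaction energy is the difference between the reactant and the product, each at its lowest located minimum; both levels are run on one set of geometries, from B3LYP-D3(BJ)/def2-SVP; the energies are electronic, in the gas phase. The reaction energy of this step is -45.6 kcal/mol at B3LYP-D3(BJ)/def2-SVP, -51.8 kcal/mol at ωB97M-V/def2-TZVP: the reaction energy shifts by -6.2 kcal/mol. Over 169 counted steps of this class, the median shift is -6.9 kcal/mol, with eight of ten between -8.1 kcal/mol and -4.1 kcal/mol; this step, one of those counted, lies inside that span. As to a further step of the class, the class's rule gives that step's reaction energy at ωB97M-V/def2-TZVP as the one at B3LYP-D3(BJ)/def2-SVP less 6.9 kcal/mol, allowing 2.8 kcal/mol, as far as that span reaches from the median; what the margin covers is the shift's spread among the counted steps, not the error of either level. Applied to this step, the rule turns -45.6 kcal/mol into -52.5 kcal/mol (less 6.9 kcal/mol), where ωB97M-V/def2-TZVP gives -51.8 kcal/mol, 0.7 kcal/mol away, inside the margin; if the 6.9 kcal/mol is left out, the gap comes to 6.2 kcal/mol.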